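`Fc1ccccc1[C:6]#[N+:9][S-:3].FC(F)[C:4]#[CH:2]>>Fc1ccccc1-[c:6]1[n:9][s:3][c:4](C(F)F)[cH:2]1`

`CCC[C:6]#[N+:9][S-:3].FC(F)[C:4]#[CH:2]>>CCC[c:6]1[n:9][s:3][c:4](C(F)F)[cH:2]1`

The pair shown is made of two reactions of a single class: each time, from left to right as drawn, a 1,3-dipolar cycloaddition of a nitrile sulfide to an alkyne.

Both the 2-fluorophenyl member and the propyl member take the same alkyne on the left-hand side: a terminal triple bond C2-C4, with hydrogen on C2 and the difluoromethyl group on C4. Beside it on the left stands a nitrile sulfide, the open chain C6, N9, S3, with a triple bond C6-N9, a formal plus charge on N9 and a formal minus charge on S3. That makes two molecules on the left and one on the right-hand side: a five-membered ring of C6, N9, S3, C4 and C2, with no formal charges. For both members, two bonds form, C6-C2 and S3-C4, and no bond breaks as drawn. What is gone is the triple bond of each partner: C6-N9 and C2-C4 are both drawn as ring bonds on the right. The one group that changes is the group on C6. In the 2-fluorophenyl member a benzene ring is bonded to C6 through one of its carbons, and the fluorine stands on the neighbouring ring carbon, further off from C6. In the propyl member a straight three-carbon chain is bonded to C6 through its end carbon. On both sides of each reaction the group sits directly on C6, an atom whose bonds change; on the right, C6 is the ring atom between N9 and C2.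

Which member has the lower, that is the more negative, reaction energy is said only for differences above 1.0 kcal/mol; the reaction energies compared come from the single level B3LYP-D3(BJ)/def2-SVP, for the gas phase; structures are not part of the comparison: reactants and products are those of B3LYP-D3(BJ)/def2-SVP, and so are the harmonic frequencies; either member's reaction energy is a difference between the separate, relaxed molecules of the two sides: right-hand side less left-hand side; free energy is meant at 298.15 K, with each molecule as an ideal gas at 1 atm; where two molecules become one, the free motion of two is traded for vibration in one, and the entropy so lost puts the reaction energy in free energy above the electronic one.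

For the reaction energy in electronic energy the calculation returns -84.4 kcal/mol for the 2-fluorophenyl member and -83.5 kcal/mol for the propyl member; the two differ by 0.9 kcal/mol: too close to call.

Taken in free energy, the reaction energy is -67.5 kcal/mol in the 2-fluorophenyl member's case and -66.3 kcal/mol in the propyl member's; the difference comes to 1.2 kcal/mol, and the lower value belongs to the 2-fluorophenyl member.

Run the propyl member's reaction forwards and the 2-fluorophenyl member's backwards, on paper: the energy of that exchange is the propyl member's reaction energy less the 2-fluorophenyl member's.

As the kind of energy changes, the 2-fluorophenyl member's reaction energy shifts by +16.9 kcal/mol, the propyl member's by +17.2 kcal/mol; the difference reads +0.9 kcal/mol in electronic energy and +1.2 kcal/mol in free energy and so changes by 0.3 kcal/mol.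

Within the class (363 counted pairs from 281 reactions), the median sizes are 16.9 kcal/mol for the shift of a reaction energy and 0.3 kcal/mol for the change of a difference; in eight pairs out of ten the change stays at 0.8 kcal/mol or less; ranking is possible in electronic energy for 186 pairs: in free energy the ranking comes out the same in 170, opposite in none, too close to call in 16; the pairs counted for the class include this pair.

On a further pair from this class, carry the difference in electronic energy over unchanged; eight times out of ten the difference in free energy lies within 0.8 kcal/mol of that; the ranking is kept in 170 of 186 ranked pairs; for a single reaction energy the median shift is 16.9 kcal/mol: at least twice a difference's 0.3 kcal/mol; the accuracy of the harmonic treatment is not what these counts test.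

This pair's own difference changes by 0.3 kcal/mol between the two settings, within the rule's 0.8 kcal/mol; the call is too close in electronic energy; in free energy the lower reaction energy belongs to the 2-fluorophenyl member.

How often such an estimate holds was counted on some computed cases of the class; for further cases it may hold less often.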